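`[NH:5]1[CH2:4][C:12]([O:6][C@H:7]([O:3]c2c(F)cc(c(F)c2)S(Nc2sncn2)(=O)=O)[C@H:11]1[c:1]1cc(cc(Cl)[cH:10]1)Cl)([CH3:8])[CH3:2]`

Walking in from the thiadiazole end: the ring nitrogen-bearing sulfonamide leads through the sulfonyl sulfur to a difluorophenyl ring, and that ring's oxygen O3 ties onto C7. Here the part that moves begins. From C7 go to the ring oxygen O6, then C12 with its methyl groups C2 and C8, then C4, then N5 with H5, then C11, which carries the dichlorophenyl ring through C1, and back to C7. The motion is a morpholine ring passing out of its chair. Worth noting where the numbers come from. Both energies and geometries are those of OrbMol v2, which is a neural network potential.

The forecaster, working blind, took the starting chair as well suited to this ring, with the aryl group on C11 and the aryloxy oxygen O3 on C7 both equatorial and trans to each other. The only real strain was pinned on the axial methyl C2, which faced just small partners across the ring. Leaving the chair was taken to cost torsional strain, though softer torsions about the ring oxygen and nitrogen bonds were thought to bring the barrier somewhat below the cyclohexane value. The boat-like form looked cheaper than in plain morpholine, as twisting eased the axial methyl contact and let O3 swing toward a pseudoaxial position, gaining some stabilisation from the O6 lone pair. The aryl and aryloxy groups were also thought able to stack or make weak contacts with the hydrogen on N5 in the gas phase. Against that, the forecaster counted gauche or eclipsing strain between those large vicinal groups as the torsion about C11-C7 changed, and on balance placed the boat-like form a little under its usual height above the chair.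

Now the calculation. The potential stands in for ωB97M-V in def2-TZVPD. In the chair, C8 on C12 is equatorial, C2 on C12 is axial, H5 on N5 is axial, C1 on C11 is equatorial and O3 on C7 is equatorial. Whether this chair is the lower of the two was not computed. The zero is the first minimum, in gas-phase electronic energy. The path climbs to a saddle point 4.8 kcal/mol above the start. The path was traced from a single starting conformer. For the barrier the forecast came to 10.0 kcal/mol, 5.2 kcal/mol too high. The ring starts as a chair and finishes as a boat-like form. The ring's puckering amplitude reads 0.48 Å at the top of the barrier, against 0.53 Å in the chair and 0.67 Å in the boat-like form. A turn about C11-C1 comes with the motion. The end lies 1.8 kcal/mol above the start. The guess for the end minus the start, 5.0 kcal/mol, lay 3.2 kcal/mol too high. That leaves 3.0 kcal/mol for the reverse step. The step ends before the inverted chair, which was not calculated.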